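`C[c:5]1[n:11][cH:7][cH:10][n:3][n:1]1.C1CC([CH:4]=[CH2:2])C1`

C5-C2 and C10-C4 are the two bonds that form: C5, the ring carbon that bears the methyl group in `C[c:5]1[n:11][cH:7][cH:10][n:3][n:1]1`, joins C2, the terminal carbon of the alkene in `[CH2:2]=[CH:4]C1CCC1`, and the ring carbon C10 joins C4, the alkene carbon that bears the cyclobutyl group. And what has to be broken? No bond breaks outright in this step; what you see instead are changes of bond order. C2-C4 drops to a single bond. In the six-membered ring, N1-N3 rises to a double bond and N11-C7 rises to a double bond, while the four other ring bonds, those at C5 and C10, each drop to a single bond. Look at the product, `C[C@:5]12[CH2:2][C@H:4](C3CCC3)[C@H:10]([CH:7]=[N:11]1)[N:3]=[N:1]2`: three bridges of two atoms each now link C5 to C10, namely N1 and N3, N11 and C7, C2 and C4.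

The saddle point and the minima on both sides were optimised at B3LYP-D3(BJ)/def2-SVP in the gas phase, and every other level you meet here is a single point on those geometries. Two questions are open. How high is the barrier at each level? And what reaction energy does each level give?

Unless something else is named, an energy here is an electronic energy at B3LYP-D3(BJ)/def2-SVP in the gas phase, and a barrier is counted from the separated molecules. Start at the geometry's own level, where the step has a 15.1 kcal/mol barrier in electronic energy above the separated molecules at B3LYP-D3(BJ)/def2-SVP in the gas phase. For the whole reaction the calculation gives a -15.7 kcal/mol reaction energy in electronic energy between the separate, relaxed molecules of the two sides at B3LYP-D3(BJ)/def2-SVP in the gas phase.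

Which level comes next? Take the one that shares its basis set with the geometry's level and leaves off the dispersion term. The step now has a 25.9 kcal/mol barrier in electronic energy above the separated molecules at B3LYP/def2-SVP//B3LYP-D3(BJ)/def2-SVP in the gas phase. The whole reaction comes out with a -6.0 kcal/mol reaction energy in electronic energy between the separate, relaxed molecules of the two sides at B3LYP/def2-SVP//B3LYP-D3(BJ)/def2-SVP in the gas phase. How large is the shift? Going from B3LYP-D3(BJ)/def2-SVP to B3LYP/def2-SVP//B3LYP-D3(BJ)/def2-SVP, in electronic energy in the gas phase, raises the barrier, counted from the separated molecules, by 10.8 kcal/mol.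

Now keep that functional and change the basis set. Here you read a 25.2 kcal/mol barrier in electronic energy above the separated molecules at B3LYP/6-31G(d)//B3LYP-D3(BJ)/def2-SVP in the gas phase. Across the reaction there is a -7.1 kcal/mol reaction energy in electronic energy between the separate, relaxed molecules of the two sides at B3LYP/6-31G(d)//B3LYP-D3(BJ)/def2-SVP in the gas phase. Set against the starting level, going from B3LYP-D3(BJ)/def2-SVP to B3LYP/6-31G(d)//B3LYP-D3(BJ)/def2-SVP, in electronic energy in the gas phase, raises the barrier, counted from the separated molecules, by 10.1 kcal/mol.

Two levels remain, and each differs from the geometry's level in functional and in basis set. Take the first of them. The saddle point there stands at a 17.9 kcal/mol barrier in electronic energy above the separated molecules at M06-2X/def2-TZVP//B3LYP-D3(BJ)/def2-SVP in the gas phase. The two sides of the reaction are separated by a -17.0 kcal/mol reaction energy in electronic energy between the separate, relaxed molecules of the two sides at M06-2X/def2-TZVP//B3LYP-D3(BJ)/def2-SVP in the gas phase. And the shift? Going from B3LYP-D3(BJ)/def2-SVP to M06-2X/def2-TZVP//B3LYP-D3(BJ)/def2-SVP, in electronic energy in the gas phase, raises the barrier, counted from the separated molecules, by 2.8 kcal/mol.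

Now the remaining level. The computed step has an 18.2 kcal/mol barrier in electronic energy above the separated molecules at ωB97X-D/6-311+G(d,p)//B3LYP-D3(BJ)/def2-SVP in the gas phase. For the reaction as a whole you find a -19.9 kcal/mol reaction energy in electronic energy between the separate, relaxed molecules of the two sides at ωB97X-D/6-311+G(d,p)//B3LYP-D3(BJ)/def2-SVP in the gas phase. One shift is left to state: going from B3LYP-D3(BJ)/def2-SVP to ωB97X-D/6-311+G(d,p)//B3LYP-D3(BJ)/def2-SVP, in electronic energy in the gas phase, raises the barrier, counted from the separated molecules, by 3.1 kcal/mol.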